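Question: in the step `[CH2:7]=[O+:4][O-:3].CCS[CH:1]=[CH2:8]>>CCS[C@H:1]1[CH2:7][O:4][O:3][CH2:8]1`, what sits at the reacting atoms, which bonds are new and which are gone, and what does the calculation give for it?

The step drawn here, read from left to right, is a 1,3-dipolar cycloaddition of a carbonyl oxide to an alkene.

C1 of the alkene `[CH2:8]=[CH:1]SCC` carries the ethylthio group, bound through sulfur, and one hydrogen; its partner C8 is a methylene end with two hydrogens. The carbonyl oxide `[CH2:7]=[O+:4][O-:3]` has C7 as a methylene end, double-bonded to O4, which bears the positive formal charge; O3, single-bonded to O4, bears the negative one. The product `CCS[CH:1]1[CH2:7][O:4][O:3][CH2:8]1` is a five-membered ring of three carbons and two oxygens, in the order C1, C7, O4, O3, C8, with the ethylthio group on C1, which is not a stereocentre, as its ring branches differ only in their labels. C7-C1 and O3-C8 are the two new bonds. C7-O4 drops to a single bond, as does C1-C8, and the formal charges on O4 and O3 are gone.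

A reaction energy is the difference between the separate, relaxed molecules of the two sides; only the level of the energy changes: the geometries are those of B3LYP-D3(BJ)/def2-SVP; the comparison is of electronic energies in the gas phase. This step's reaction energy is -64.0 kcal/mol at B3LYP-D3(BJ)/def2-SVP and -67.3 kcal/mol at ωB97M-V/def2-TZVP: a shift of -3.3 kcal/mol. Over 241 counted steps of this class, the shift has its median at -4.2 kcal/mol; -5.1 kcal/mol to -3.0 kcal/mol holds eight of ten; this step, one of those counted, lies inside that span. On a further step of the class, the reaction energy at ωB97M-V/def2-TZVP is estimated as the one at B3LYP-D3(BJ)/def2-SVP less 4.2 kcal/mol, with a margin of 1.2 kcal/mol, as far as that span reaches from the median; what the margin covers is the shift's spread among the counted steps, not the error of either level. This step by the rule: -64.0 kcal/mol less 4.2 kcal/mol comes to -68.2 kcal/mol; at ωB97M-V/def2-TZVP the calculation gives -67.3 kcal/mol, 0.9 kcal/mol away, inside the margin.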